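`[Rh+2:5]<-1<-2<-3<-4(<-[n:3]5c(nc(cc5-c5cccc(OC)[cH:1]5)NCc5ccc(OC)cc5)OC)(<-[c]5(C)[c]1(C)[c]4(C)[c]2(C)[c-]35C)[O:6]C(=[O:2])C`

Start with what stays put: Rh5, the ring of methyl-bearing carbons on it, N3 and its pyrimidine, and the amino arm with its methoxybenzyl group all sit on both sides of the step. Here it is: `[Rh+2:5]<-1<-2<-3<-4(<-[n:3]5c(nc(cc5-c5cccc(OC)[cH:1]5)NCc5ccc(OC)cc5)OC)(<-[c]5(C)[c]1(C)[c]4(C)[c]2(C)[c-]35C)[O:6]C(=[O:2])C>>[Rh+2:5]1<-2<-3<-4<-5(<-[c]6([c-]2(C)[c]3(C)[c]5([c]64C)C)C)(<-[n:3]2c(nc(cc2-c2[c:1]1c(ccc2)OC)NCc1ccc(cc1)OC)OC)<-[O:6]=C([OH:2])C`

An arrow shows a ligand atom that lends electrons to the metal, and arrows from neighbouring carbons stand together for one side-on hold. The step is a carbon-hydrogen cleavage at rhodium in which a bound carboxylate takes the hydrogen. In the drawing Rh5-C1 and H1-O2 form while C1-H1 breaks. In the starting complex Rh5 bears pentamethylcyclopentadienyl and acetate, and N3 of the pyrimidine sits on the metal as well. The drawing leaves it out, but at the start C1 is in contact with Rh5. On the far side, O6 stays on Rh5 as the carbonyl oxygen of acetic acid, and Rh5, C1 and N3 belong to a new metallacycle. The source of both geometries and energies is a neural network potential named OrbMol v2.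

The forecaster had the kind of step, the drawing and a short note on the start, and no number. It read the metal fragment as a cationic, electron-poor half-sandwich held by N3, with the acetate on through O6 and O2 free and pointing at H1. With C1 already touching Rh5, it took the start as pre-organised, leaving little cost for bringing the arene in or opening the acetate, and only an intrinsic proton shift, small on a cation, to pay for. Both methoxy groups, the one beside C1 and the one flanking N3, pressed against the methyl-rich ring and pushed the barrier up a little, while the ortho oxygen acidified H1 somewhat and the amino-substituted pyrimidine, a good donor, stabilised the cation. For the end it weighed a strong metal-aryl bond and a neutral acid still held through O6 against the lost anionic oxygen donation, and it settled on slight exergonicity limited by the crowding. It pictured the saddle point as fairly late in metal-carbon terms, with Rh5-C1 almost formed, C1-H1 clearly stretched and the proton still nearer carbon than O2.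

Geometry comes first. Rh5-C1 is 2.21 Å in the transition state, against 2.54 Å in the first minimum and 2.04 Å in the second minimum. The forecast of 2.16 Å for Rh5-C1 at the saddle ended up 0.05 Å too short. Now the bond that gives way. In the first minimum C1-H1 is 1.09 Å, at the transition state 1.33 Å. The guess of 1.34 Å for C1-H1 at the transition state lay 0.01 Å too long. Then the receiving end. H1-O2 is 1.31 Å in the transition structure and 0.99 Å in the second minimum. The angle C1-H1-O2 is 169° at the saddle point. The frame around the metal comes last. Rh5-O6 goes from 2.05 Å in the first minimum to 2.11 Å at the transition state and to 2.17 Å in the second minimum. At the transition state the angle O6-Rh5-C1 comes to 98°. The angle N3-Rh5-C1 goes from 76° at the saddle to 78° in the second minimum.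

Energies next. OrbMol v2 approximates ωB97M-V/def2-TZVPD, and a small network trained at that level on like steps corrected its electronic energies. The system is a singly charged cation, treated without a counterion. Barriers start from the starting minimum, as gas-phase electronic energy. The step has a 7.0 kcal/mol barrier. The barrier is that of one initial conformer. The barrier is counted from the form with one free carboxylate arm, not from the chelate. The guess for the barrier, 9.0 kcal/mol, proved 2.0 kcal/mol too high. The step ends 7.5 kcal/mol below its start. The guess for the end minus the start, -3.0 kcal/mol, came out 4.5 kcal/mol too high. The same saddle point costs 14.5 kcal/mol for the reverse step. The electronic energies hold no zero-point energy, and a hydrogen moves in this step.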